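`C[C:3](C)=[N+:9](C1CC1)[BH3-:4]>>C[CH:3](C)[N:9](C1CC1)[BH2:4]`

`C[C:3](C)=[N+:9](c1cc(F)cc(F)c1)[BH3-:4]>>C[CH:3](C)[N:9](c1cc(F)cc(F)c1)[BH2:4]`

Taken from left to right as drawn, each of the two reactions is a hydride shift from boron to carbon in the Lewis adduct of a borane and an imine.

Same core in the cyclopropyl member and the 3,5-difluorophenyl member: one molecule on each side, with the reacting atoms labelled C3, N9 and B4, and the moving hydrogen called H4. Left-hand side: B4 carries three hydrogens, H4 among them, and is bonded to N9. N9 has a formal plus charge, B4 a formal minus charge. C3 carries two methyl groups and is double-bonded to N9. Right-hand side: a neutral molecule with no formal charges. B4 has two hydrogens left, and C3, with its two methyl groups and the former H4, is now an isopropyl group on N9. New on the right: the H4-C3 bond. Gone: the B4-H4 bond. C3-N9 drops to a single bond. The one changed group is the substituent on N9. In the cyclopropyl member it is a three-membered carbon ring, joined through one ring carbon. In the 3,5-difluorophenyl member it is a benzene ring, also joined through one ring carbon, with fluorine atoms on the two positions meta to N9. N9 is an atom whose bonds change, and the group stands directly on it on both sides.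

Which member has the lower, that is the more negative, reaction energy is said only for differences above 1.0 kcal/mol; right-hand side less left-hand side, taken between the reactant and the product, each at its lowest located minimum: that is either member's reaction energy; the same structures, those optimised at B3LYP-D3(BJ)/def2-SVP, are used at both levels; neither the kind of energy nor the medium changes: each number is an electronic reaction energy in the gas phase.

For the reaction energy at M06-2X/def2-TZVP the calculation returns -24.9 kcal/mol for the cyclopropyl member and -26.0 kcal/mol for the 3,5-difluorophenyl member: a difference of 1.1 kcal/mol, and the 3,5-difluorophenyl member lies lower.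

The cyclopropyl member's reaction energy at ωB97M-V/def2-TZVP amounts to -24.0 kcal/mol, the 3,5-difluorophenyl member's to -24.7 kcal/mol; with a difference of 0.7 kcal/mol no lower member is named.

Subtracting the cyclopropyl member's reaction energy from the 3,5-difluorophenyl member's gives the energy of a formal exchange: the 3,5-difluorophenyl member's reaction forwards, the cyclopropyl member's backwards.

Putting ωB97M-V/def2-TZVP in place of M06-2X/def2-TZVP shifts the cyclopropyl member's reaction energy by +0.9 kcal/mol and the 3,5-difluorophenyl member's by +1.3 kcal/mol; with its sign, the difference is -1.1 kcal/mol before and -0.7 kcal/mol after the change, 0.4 kcal/mol apart.

For this class the count runs over 130 pairs, which draw on 95 reactions: by size, reaction energies shift by 0.6 kcal/mol in the median and differences change by 0.2 kcal/mol; eight in ten differences change by no more than 0.4 kcal/mol; 90 pairs can be ranked at M06-2X/def2-TZVP, and at ωB97M-V/def2-TZVP the ranking is unchanged in 83, reversed in none and lost, as too close, in 7; the pairs counted for the class include this pair.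

If a pair is a new one of this class, the difference at ωB97M-V/def2-TZVP can be put equal to the one at M06-2X/def2-TZVP, a rule that is off by 0.4 kcal/mol or less eight times out of ten; of the 90 ranked pairs the ranking survives in 83; for a single reaction energy the median shift is 0.6 kcal/mol: at least twice a difference's 0.2 kcal/mol; agreement between the two settings is counted; the accuracy of either level is a separate matter.

The rule, applied to this pair, misses by 0.4 kcal/mol, within the 0.4 kcal/mol allowed; at M06-2X/def2-TZVP the lower reaction energy belongs to the 3,5-difluorophenyl member; at ωB97M-V/def2-TZVP the call is too close.

How often such an estimate holds was counted on some computed cases of the class; for further cases it may hold less often.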